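`CCC[C-:8]([C:6](C)=[CH2:4])[N+:1](C)=[CH2:9]>>CCC[C:8]1=[C:6](C)[CH2:4][CH2:9][N:1]1C`

`C[C:6](=[CH2:4])[C-:8](c1cccnc1)[N+:1](C)=[CH2:9]>>C[C:6]1=[C:8](c2cccnc2)[N:1](C)[CH2:9][CH2:4]1`

Read from left to right, both reactions drawn here are of one class: each is a 1,5-electrocyclisation of a C-vinyl azomethine ylide.

One group differs between the two structures: C8 carries a propyl chain in the propyl member and a 3-pyridyl ring in the 3-pyridyl member. Everything else is shared. Each reactant is an open-chain azomethine ylide: N1 bears the formal plus charge, a methyl group and a double bond to the methylene end C9, and C8 bears the formal minus charge. C8 also holds C6, a vinyl carbon with its own methyl group and a double bond to the methylene end C4. So the chain C9, N1, C8, C6, C4 runs five atoms long, with a methylene carbon at each end. In both members C9-C4 forms, the one new bond; no bond breaks. C8-C6 rises to a double bond, N1-C9 drops to a single bond, and C6-C4 drops to a single bond. The changed group sits directly on C8, the middle atom of the chain. C8 is no end of C9-C4: it lies two bonds from C4 and two bonds from C9. Each product is a neutral five-membered ring of N1, C9, C4, C6 and C8, with a methyl group on N1, a methyl group on C6, a ring double bond between C8 and C6, and the propyl chain or the 3-pyridyl ring on C8.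

The two barriers have the same kind of zero: the reactant at its lowest located minimum; one set of geometries, from the gas phase, serves both media; every barrier below is an electronic energy at B3LYP-D3(BJ)/def2-SVP; which barrier is the lower is said only for gaps over 1.0 kcal/mol. The propyl member's barrier stands at 8.8 kcal/mol and the 3-pyridyl member's at 11.5 kcal/mol in the gas phase; the gap is 2.7 kcal/mol, and the lower barrier is the propyl member's. For the propyl member the barrier in a conductor-like polarizable continuum model of toluene is 8.3 kcal/mol, for the 3-pyridyl member it is 11.4 kcal/mol; between the two lies a gap of 3.1 kcal/mol, the propyl member being the lower. Between the gas phase and the conductor-like model of toluene the two barriers move by -0.5 kcal/mol (the propyl member) and -0.1 kcal/mol (the 3-pyridyl member); the 3-pyridyl member's barrier less the propyl member's makes a gap of +2.7 kcal/mol before the change and of +3.1 kcal/mol after, a move of 0.4 kcal/mol. With 141 pairs of 99 reactions of this class counted, the median size of a barrier's move is 0.2 kcal/mol, that of a gap's move 0.2 kcal/mol; 0.5 kcal/mol or less is the move of eight gaps in ten; the order that is called in the gas phase, in 72 pairs, stands in the conductor-like model of toluene in 62, is turned round in none and is too close to call in 10; this pair is among those counted. For a further pair of this class, take the gap in the gas phase as the estimate of the gap in the conductor-like model of toluene, usually to within 0.5 kcal/mol; a barrier by itself moves by 0.2 kcal/mol in the median, no further than a gap (0.2 kcal/mol); these numbers are on the change of medium alone, not on how true the continuum model is. Worked on this pair: a move of 0.4 kcal/mol, within the allowance of 0.5 kcal/mol; and the order stands: the lower barrier is the propyl member's in the gas phase and in the conductor-like model of toluene.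

How often such an estimate holds was counted on some computed cases of the class; for further cases it may hold less often.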